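Let us put the step on the board: `CC(=O)[CH:3]=[N+:8]=[N-:2].C[C:5]#[C:6]C(F)F>>CC(=O)[C@@H:3]1[N:8]=[N:2][C:5](C)=[C:6]1C(F)F`. C3 carries an acetyl group and one hydrogen, and it is bonded to N8, the middle nitrogen, with N2 at the end of the chain. In the alkyne, C5 carries a methyl group and C6 carries a difluoromethyl group. As drawn, from left to right, this step is a 1,3-dipolar cycloaddition of a diazo compound to an alkyne. Two bonds form, C3-C6 and N2-C5, and a five-membered ring closes. C3-N8 drops to a single bond, and C6-C5 drops to a double bond.

The saddle point and the minima on both sides are optimised at B3LYP-D3(BJ)/def2-SVP. At the saddle point the reacting atoms form a ring of five atoms, and the carbonyl group on C3 is s-trans. Every other level we take up is a single point on those structures. Two questions stand open on the board. How high is the barrier to this ring closure, and how much does that number differ from level to level? What reaction energy goes with each level?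

Here the level is B3LYP-D3(BJ)/def2-SVP in the gas phase, energies are told in electronic energy and a barrier is measured from the complex of the two partners, save where something else is named. For the barrier, the calculation gives a barrier of 20.9 kcal/mol in electronic energy above the complex of the two partners at B3LYP-D3(BJ)/def2-SVP in the gas phase. For the whole step we write down a -41.9 kcal/mol reaction energy in electronic energy between the minima at the two ends of the path at B3LYP-D3(BJ)/def2-SVP in the gas phase.

Now we go through the names one after another, with three lines for each. Our first entry is a barrier of 21.7 kcal/mol in electronic energy above the complex of the two partners at B3LYP/6-31G(d)//B3LYP-D3(BJ)/def2-SVP in the gas phase. Beside it we write a -42.9 kcal/mol reaction energy in electronic energy between the minima at the two ends of the path at B3LYP/6-31G(d)//B3LYP-D3(BJ)/def2-SVP in the gas phase. On the shift, in electronic energy in the gas phase, the change from B3LYP-D3(BJ)/def2-SVP to B3LYP/6-31G(d)//B3LYP-D3(BJ)/def2-SVP moves the barrier, counted from the complex of the two partners, by 0.8 kcal/mol: the two values count as about the same.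

The next name has two basis sets, and we take them in turn. Our entry for the barrier is a barrier of 19.6 kcal/mol in electronic energy above the complex of the two partners at PBE0-D3(BJ)/def2-SVP//B3LYP-D3(BJ)/def2-SVP in the gas phase. Beside it goes a -51.1 kcal/mol reaction energy in electronic energy between the minima at the two ends of the path at PBE0-D3(BJ)/def2-SVP//B3LYP-D3(BJ)/def2-SVP in the gas phase. We note the shift as well: in electronic energy in the gas phase, the change from B3LYP-D3(BJ)/def2-SVP to PBE0-D3(BJ)/def2-SVP//B3LYP-D3(BJ)/def2-SVP lowers the barrier, counted from the complex of the two partners, by 1.3 kcal/mol. With the second basis set, the board gets a barrier of 20.4 kcal/mol in electronic energy above the complex of the two partners at PBE0-D3(BJ)/def2-TZVP//B3LYP-D3(BJ)/def2-SVP in the gas phase. For the step we add a -47.5 kcal/mol reaction energy in electronic energy between the minima at the two ends of the path at PBE0-D3(BJ)/def2-TZVP//B3LYP-D3(BJ)/def2-SVP in the gas phase. On this line, in electronic energy in the gas phase, the change from B3LYP-D3(BJ)/def2-SVP to PBE0-D3(BJ)/def2-TZVP//B3LYP-D3(BJ)/def2-SVP moves the barrier, counted from the complex of the two partners, by 0.5 kcal/mol: the two values count as about the same.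

One name remains. Its barrier entry is a barrier of 23.5 kcal/mol in electronic energy above the complex of the two partners at ωB97X-D/6-311+G(d,p)//B3LYP-D3(BJ)/def2-SVP in the gas phase. Next to that we put a -45.8 kcal/mol reaction energy in electronic energy between the minima at the two ends of the path at ωB97X-D/6-311+G(d,p)//B3LYP-D3(BJ)/def2-SVP in the gas phase. The last line of the board says that in electronic energy in the gas phase, the change from B3LYP-D3(BJ)/def2-SVP to ωB97X-D/6-311+G(d,p)//B3LYP-D3(BJ)/def2-SVP raises the barrier, counted from the complex of the two partners, by 2.6 kcal/mol.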